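In `[H]/N=[C:3]1/C[C:6]1(C)[OH:5].O=[C:2]=[O:9]>>[H]/N=[C:3](/C[C:6](C)=[O:5])[C:2](=O)[OH:9]`, the ring carries its groups on C3 and C6: C3 bears an exocyclic imine nitrogen with its hydrogen, and C6 bears a methyl group and the hydroxyl group of O5 and H5. The bonds that change in this step: a carbon-carbon bond forms, a hydrogen-oxygen bond forms, a carbon-carbon bond breaks, a hydrogen-oxygen bond breaks, a carbon-oxygen single bond becomes a double bond and a carbon-oxygen double bond becomes a single bond; the members of its class, steps that start from two molecules, drawn from a public data set and recomputed here, share this pattern. In the steps of one class the same bonds change and the same ones share an atom; the members have at most 10 non-hydrogen atoms. The ring molecule has a cyclopropane framework of C3, C6 and one methylene carbon, and its partner is carbon dioxide, with C2 at the centre and O9 as one of its two oxygens. C3-C6 breaks, which opens the ring, and C2-C3 forms, which joins the carbon of carbon dioxide to the imine carbon. O5-H5 breaks and O9-H5 forms, which carries H5 from the hydroxyl group to carbon dioxide. C6-O5 rises to a double bond, and C2-O9 drops to a single bond. At the saddle point the reacting atoms C2, C3, C6, O5, H5 and O9 form a ring of six atoms. New in the product is an open chain: C3 now bears a carboxylic acid group beside its imine nitrogen, and C6 is a ketone carbon with its methyl group, joined to C3 through the methylene carbon alone. Barriers from the separated molecules, in electronic energy, in the gas phase, on geometries optimised at B3LYP-D3(BJ)/def2-SVP. This step's barrier reads 39.4 kcal/mol at M06-2X/def2-TZVP and 38.7 kcal/mol at ωB97M-V/def2-TZVP, a move by -0.7 kcal/mol. Eight of ten of the 119 steps of its class computed alike show a move between -0.2 kcal/mol and +2.2 kcal/mol, with a median of +1.4 kcal/mol: this step lies under the lower end of that span. Here the allowance outweighs the class's median move, +1.4 kcal/mol; take the barrier at M06-2X/def2-TZVP of a next step computed alike and add the median of its class; the barrier at ωB97M-V/def2-TZVP should lie within 1.6 kcal/mol of that: in the class itself that held for eight of ten or more of the steps. This step itself: 39.4 kcal/mol at M06-2X/def2-TZVP against 38.7 kcal/mol at ωB97M-V/def2-TZVP, 0.7 kcal/mol apart; with the median added 40.8 kcal/mol, 2.1 kcal/mol apart: outside the allowance; here the barrier at M06-2X/def2-TZVP taken as it is lies nearer than the sum. This step is one of the 119 steps counted.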